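I start at the reactant end of the path and read the drawing. The step is `COc1ccc([N+:6]([CH-:2][C:9](C)=[CH2:8])=[CH2:5])cc1>>COc1ccc([N:6]2[CH:2]=[C:9](C)[CH2:8][CH2:5]2)cc1`.

The step drawn here, read from left to right, is a 1,5-electrocyclisation of a C-vinyl azomethine ylide.

Left side. N6 carries a phenyl ring with a methoxy group para to it. N6 also carries the positive formal charge. N6 is double-bonded to C5, a methylene end. N6 is single-bonded to C2, and C2 carries the negative formal charge. C2 is bonded to C9. C9 bears a methyl group and is double-bonded to C8, the other methylene end. I write the chain out: C5, N6, C2, C9, C8. That makes five atoms in a row, with a methylene end at each terminus.

Right side. C5 and C8 are now bonded to each other, so a five-membered ring closes. The ring holds N6, C2, C9, C8 and C5. The aryl group stays on N6 and the methyl group stays on C9. Both formal charges are gone.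

Now the bookkeeping. One bond forms: C5-C8. No bond breaks in the drawing. C2-C9 rises to a double bond. C9-C8 drops to a single bond. N6-C5 drops to a single bond. I have my list, so I can walk the path.

I need my conventions in place: energies are given in electronic energy at B3LYP-D3(BJ)/def2-SVP in the gas phase, unless something else is named, and a barrier is counted from the minimum at the reactant end of the path. Also, by bond order is meant the Wiberg bond order in the IAO basis, by charge the IAO charge.

The bond to watch is C5-C8, the new one. 25% into the stretch of the path in which the bonds change, the electronic energy at B3LYP-D3(BJ)/def2-SVP in the gas phase stands at 7.6 kcal/mol above the minimum at the reactant end of the path; C5-C8 is 2.64 Å long (bond order 0.31).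

Where does the transition state lie? The transition state comes at 37% of the stretch of the path in which the bonds change.

How high is the barrier? The climb comes out as an 8.4 kcal/mol barrier in electronic energy above the minimum at the reactant end of the path at B3LYP-D3(BJ)/def2-SVP in the gas phase. Beside it stands an 8.4 kcal/mol barrier in electronic energy above the minimum at the reactant end of the path at ωB97M-V/def2-TZVP//B3LYP-D3(BJ)/def2-SVP in the gas phase.

How far has the bond change come at the transition state? Judged by how far the bond change has come at the transition state, 31% (under 40% early, over 60% late), the transition state is early; the per cent of the stretch says where it lies on the way, which is another measure.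

I note one plain fact about the profile. The path runs in one stage.

Where on the stretch does C5-C8 reach the midpoint of its change? C5-C8 is half changed at 51% of the stretch of the path in which the bonds change.

I go back to C5 and C8 once more. 95% into the stretch of the path in which the bonds change, the electronic energy at B3LYP-D3(BJ)/def2-SVP in the gas phase stands at 24.9 kcal/mol below the minimum at the reactant end of the path; C5-C8 is 1.77 Å long (bond order 0.95).

Next, the point at 95% of that stretch is not the path's end: its energy stands 18.1 kcal/mol above the minimum at the product end of the path.

For the step as drawn I get a reaction energy in electronic energy between the minima at the two ends of the path at B3LYP-D3(BJ)/def2-SVP in the gas phase that comes to -43.0 kcal/mol.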